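We start at the reactant end of the path and write the step out in full, from left to right: `CCOc1ccc2[c:3]([C:9](=[O:2])[O-:8])[n:7][o:6][c:4]2c1>>CCOc1ccc([C:3]#[N:7])[c:4]([O-:6])c1.[C:9](=[O:2])=[O:8]`. The step drawn here, read from left to right, is a Kemp decarboxylation, in which a 1,2-benzisoxazole-3-carboxylate loses carbon dioxide as the N-O bond breaks, drawn as one step.

Let us walk round the left-hand side. The anion is `CCOc1ccc2[c:3]([C:9](=[O:2])[O-:8])[n:7][o:6][c:4]2c1`. Its five-membered ring holds C3, N7, O6, C4 and one unlabelled carbon, and this ring is fused to a six-membered carbon ring that carries an ethoxy group. N7 is joined to C3 and O6, and O6 is joined to N7 and C4. C3 also bears the carboxylate carbon C9, which has O2 and O8 on it, and the formal negative charge stands on O8.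

On the right-hand side we find two species. One is carbon dioxide, `[O:2]=[C:9]=[O:8]`, made of C9, O2 and O8. The other is `CCOc1ccc([C:3]#[N:7])[c:4]([O-:6])c1`: the six-membered ring is there with its ethoxy group, C3 and N7 make up a cyano group, and O6 stands on C4 with the formal negative charge.

So two bonds have to break, C9-C3 and N7-O6. The loss of N7-O6 opens the five-membered ring, and the loss of C9-C3 frees the carbon dioxide. O8-C9 rises to a double bond, and C3-N7 is drawn as a triple bond on the right. The drawing puts both breaks into one step. It tells us nothing on their timing and nothing on the height of the path.

For the energies, unless something else is named, barriers are counted from the minimum at the reactant end of the path and given in electronic energy, in a conductor-like polarizable continuum model of acetonitrile, at B3LYP-D3(BJ)/ma-def2-SVP (with p functions on hydrogen); the geometries were optimised in that medium too. For the bonds, by bond order is meant the Wiberg bond order in the IAO basis.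

Do C9-C3 and N7-O6 change together, or one after the other? Along the path N7-O6 changes before C9-C3. Along the path the bonds change in one stage.

Now we take C9-C3 and N7-O6 themselves, part of the way up. 27% into the stretch of the path in which the bonds change, the electronic energy at B3LYP-D3(BJ)/ma-def2-SVP (with p functions on hydrogen) in a conductor-like polarizable continuum model of acetonitrile stands at 13.7 kcal/mol above the minimum at the reactant end of the path; C9-C3 is 1.61 Å long (bond order 0.78), N7-O6 is 1.79 Å long (0.73).

Where does the transition state lie? The transition state is reached at 56% of the stretch of the path in which the bonds change.

How high does the path climb there? The calculation gives a barrier of 20.3 kcal/mol at B3LYP-D3(BJ)/ma-def2-SVP (with p functions on hydrogen) in a conductor-like polarizable continuum model of acetonitrile, in electronic energy, above the minimum at the reactant end of the path. Beside it stands a barrier of 27.8 kcal/mol at ωB97M-V/def2-TZVP//B3LYP-D3(BJ)/ma-def2-SVP (with p functions on hydrogen) in a conductor-like polarizable continuum model of acetonitrile, in electronic energy, above the minimum at the reactant end of the path.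

And how do the two breaking bonds compare at that saddle point? At the transition state, C9-C3 is less advanced than N7-O6. In terms of position, at the transition state the two breaking bonds stand, on average, at 56% of their change in bond order; under 40% counts as early and over 60% as late, so it is central; the per cent of the stretch measures something else, the place on the way.

Now we look again at C9-C3 and N7-O6. 76% into the stretch of the path in which the bonds change, the electronic energy at B3LYP-D3(BJ)/ma-def2-SVP (with p functions on hydrogen) in a conductor-like polarizable continuum model of acetonitrile stands at 16.1 kcal/mol above the minimum at the reactant end of the path; C9-C3 is 2.01 Å long (bond order 0.25), N7-O6 is 2.32 Å long (0.14). At 76% of that stretch the path is not yet at its end: the energy there lies 39.6 kcal/mol above the minimum at the product end of the path. The step comes with a -23.5 kcal/mol reaction energy at B3LYP-D3(BJ)/ma-def2-SVP (with p functions on hydrogen) in a conductor-like polarizable continuum model of acetonitrile, in electronic energy, between the minima at the two ends of the path.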